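Student: These two molecules can join in more than one way, and I cannot tell the ways apart. Where do I begin?

Tutor: Which pair of new bonds, with which approach, gives the path with the lowest barrier? Begin by reading the partners, `CC(=O)O[C:6]([CH:2]=[CH2:8])=[CH2:7]` and `c1coc(C[CH:4]=[O:9])c1`. The first holds a chain of four carbons, C7, C6, C2 and C8, with double bonds at C6-C7 and C2-C8 and the acetate group on C6. The second holds the carbonyl C4-O9, and a methylene group links C4 to the furan ring.

Both ends of the chain, C7 and C8, must each find one end of the carbonyl. There are two ways to pair them. The para way is drawn as `CC(=O)O[C:6]([CH:2]=[CH2:8])=[CH2:7].c1coc(C[CH:4]=[O:9])c1>>CC(=O)O[C:6]1=[CH:2][CH2:8][C@@H:4](Cc2ccco2)[O:9][CH2:7]1`, where C8-C4 and C7-O9 form. The meta way is drawn as `CC(=O)O[C:6]([CH:2]=[CH2:8])=[CH2:7].c1coc(C[CH:4]=[O:9])c1>>CC(=O)O[C:6]1=[CH:2][CH2:8][O:9][C@@H:4](Cc2ccco2)[CH2:7]1`, where C7-C4 and C8-O9 form. Each way closes a six-membered ring. In both, C2-C6 rises to a double bond, while C6-C7, C2-C8 and C4-O9 each drop to a single bond. Each way also comes as an endo path and an exo path, four paths in all.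

What do the transition states look like? Each has a ring of six reacting atoms. For the para pair, the optimised structures have 2.00 Å for C8-C4 and 2.07 Å for C7-O9 at the transition state of the endo para path, and 2.06 Å for C8-C4 and 2.05 Å for C7-O9 at the transition state of the exo para path. For the meta pair, the calculation has 2.01 Å for C7-C4 and 2.08 Å for C8-O9 at the transition state of the endo meta path, and 2.06 Å for C7-C4 and 2.03 Å for C8-O9 at the transition state of the exo meta path.

How high is each barrier? The level is ωB97M-V/def2-TZVP//B3LYP-D3(BJ)/def2-SVP in the gas phase, the energies are given in electronic energy and a barrier is counted from the separated molecules, unless something else is named. The four paths stand in rising order of the barrier in electronic energy above the separated molecules at ωB97M-V/def2-TZVP//B3LYP-D3(BJ)/def2-SVP in the gas phase: the endo meta path, 19.0 kcal/mol; the exo meta path, 22.4 kcal/mol; the endo para path, 24.1 kcal/mol, and the exo para path, 24.9 kcal/mol, about the same.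

Now look at the two meta paths, which share the same new bonds. Here, the barrier in electronic energy above the separated molecules at ωB97M-V/def2-TZVP//B3LYP-D3(BJ)/def2-SVP in the gas phase of the endo meta path lies 3.4 kcal/mol below that of the exo meta path. On this pair, the endo meta path is favoured over the exo meta path, of the paths computed. Between the two endo paths, the barrier in electronic energy above the separated molecules at ωB97M-V/def2-TZVP//B3LYP-D3(BJ)/def2-SVP in the gas phase of the endo meta path lies 5.1 kcal/mol below that of the endo para path.

What sets these transition states apart? Take the progress of the bonds. Charges are IAO charges and bond orders are Wiberg bond orders in the IAO basis, at B3LYP-D3(BJ)/def2-SVP. Across the set, the transition state is central in all four paths. Within one of them, C7-C4 is further along than C8-O9 at the transition state of the endo meta path.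

Next, the carbonyl atoms of the meta pair. One structure carries 0.17 e on C4 at the transition state of the endo meta path and -0.46 e on O9. The other carries 0.16 e on C4 at the transition state of the exo meta path and -0.44 e on O9.

And the overall energy change? The four paths come out in rising order of the reaction energy in electronic energy between the separate, relaxed molecules of the two sides at ωB97M-V/def2-TZVP//B3LYP-D3(BJ)/def2-SVP in the gas phase: the exo meta path, -31.3 kcal/mol, and the endo para path, -30.3 kcal/mol, and the exo para path, -30.3 kcal/mol, about the same; the endo meta path, -28.7 kcal/mol.

One last comparison for the meta pair: the calculation also has a barrier of 13.9 kcal/mol in electronic energy above the separated molecules at B3LYP-D3(BJ)/def2-SVP in the gas phase on the endo meta path. Beside it stands a barrier of 17.3 kcal/mol in electronic energy above the separated molecules at B3LYP-D3(BJ)/def2-SVP in the gas phase on the exo meta path.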